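Take the bonds that have to change in `C1COC(S[C:9]([O:7][CH2:4][CH:5]=[CH2:3])=[S:6])O1>>C1COC(S[C:9](=[O:7])[S:6][CH2:3][CH:5]=[CH2:4])O1`: S6-C3 forms and O7-C4 breaks. What else moves? Read the drawing from C9. On the left, C9 holds O7 by a single bond and S6 by a double bond, and its third bond goes to a sulfur attached to a five-membered ring with two ring oxygens. On the right, C9-O7 rises to a double bond and S6-C9 drops to a single bond. The three-carbon chain changes as well. On the left O7 holds C4 and the double bond joins C5 and C3; on the right S6 holds C3, so C5-C3 drops to a single bond and C4-C5 rises to a double bond.

The step drawn here, read from left to right, is a concerted [3,3] rearrangement of an O-allylic thiono compound to the S-allylic thiolo compound.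

At the saddle point the reacting atoms form a ring of six atoms, and its shape is a boat: they lie roughly as in the boat form of cyclohexane, and not as in its chair form.

Now you have two open questions. How high is the pass between these structures? And what becomes of that height when you change the kind of energy you count in?

Before any number, fix the convention: energies are given in electronic energy at ωB97M-V/def2-TZVP//B3LYP-D3(BJ)/def2-SVP in the gas phase, unless something else is named, and a barrier is counted from the reactant at its lowest located minimum. How high, then? The step faces a barrier of 29.1 kcal/mol in electronic energy above the reactant at its lowest located minimum at ωB97M-V/def2-TZVP//B3LYP-D3(BJ)/def2-SVP in the gas phase.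

Take the next kind of energy along, and the saddle point carries a barrier of 27.8 kcal/mol in electronic energy with zero-point energy above the reactant at its lowest located minimum at ωB97M-V/def2-TZVP//B3LYP-D3(BJ)/def2-SVP in the gas phase. As a shift, going from electronic energy to electronic energy with zero-point energy at B3LYP-D3(BJ)/def2-SVP in the gas phase lowers the barrier, counted from the reactant at its lowest located minimum, by 1.3 kcal/mol.

Next you reach a barrier of 27.5 kcal/mol in enthalpy above the reactant at its lowest located minimum at ωB97M-V/def2-TZVP//B3LYP-D3(BJ)/def2-SVP in the gas phase. As a shift, going from electronic energy to enthalpy at B3LYP-D3(BJ)/def2-SVP in the gas phase lowers the barrier, counted from the reactant at its lowest located minimum, by 1.6 kcal/mol.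

What is the free energy of activation? It is the height of the transition state over the reactant that enters the rate constant at a given temperature and standard state.

For this saddle point you get a barrier of 28.6 kcal/mol in free energy (harmonic, 1 atm) above the reactant at its lowest located minimum at ωB97M-V/def2-TZVP//B3LYP-D3(BJ)/def2-SVP in the gas phase. Put as a shift, going from electronic energy to free energy (harmonic, 1 atm) at B3LYP-D3(BJ)/def2-SVP in the gas phase moves the barrier, counted from the reactant at its lowest located minimum, by 0.5 kcal/mol, which counts as about the same.

What about the low modes? Grimme's treatment of them brings you to a barrier of 28.3 kcal/mol in free energy (low modes after Grimme, 1 atm) above the reactant at its lowest located minimum at ωB97M-V/def2-TZVP//B3LYP-D3(BJ)/def2-SVP in the gas phase.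

And the standard state? Change it, and the harmonic treatment carries a barrier of 28.6 kcal/mol in free energy (harmonic, 1 M) above the reactant at its lowest located minimum at ωB97M-V/def2-TZVP//B3LYP-D3(BJ)/def2-SVP in the gas phase. The low-mode treatment then carries a barrier of 28.3 kcal/mol in free energy (low modes after Grimme, 1 M) above the reactant at its lowest located minimum at ωB97M-V/def2-TZVP//B3LYP-D3(BJ)/def2-SVP in the gas phase.

Where does the step lead?

The step shows a reaction energy of -13.8 kcal/mol in electronic energy between the minima at the two ends of the path at B3LYP-D3(BJ)/def2-SVP in the gas phase.

It also has a reaction energy of -15.4 kcal/mol in electronic energy between the minima at the two ends of the path at ωB97M-V/def2-TZVP//B3LYP-D3(BJ)/def2-SVP in the gas phase.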